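`C[C:8](=O)[OH:3].C=[C:1]=[CH:5]C`

Read the drawing from the groups at the reacting atoms: C8 is the carbonyl carbon of acetic acid and carries a methyl group and the hydroxyl oxygen O3, while C5 is an end of the allene and carries a methyl group and a hydrogen: `C[C:8](=O)[OH:3].C=[C:1]=[CH:5]C>>C=[C:1]([C:8](C)=O)[C@@H:5](C)[OH:3]`. In this step a carbon-carbon bond forms, a carbon-oxygen bond forms, a carbon-oxygen bond breaks and a carbon-carbon double bond becomes a single bond; the steps of its class, steps that start from two molecules, taken from a public data set and computed anew, all share this pattern of bonds between the same elements. For the class it counts which bonds change and which of them share an atom, nothing else in the molecules; no member has more than 10 non-hydrogen atoms.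

The allene unit is a chain of three carbons joined by two double bonds, with C1 as its central carbon. One double bond runs from C1 to C5, the other to an unlabelled methylene end, and C1 carries no hydrogen and no other group. The acid comes apart across the bond between its carbonyl carbon and its hydroxyl oxygen: C8-O3 breaks, which leaves an acetyl group on C8 and a hydroxyl group on O3. The acetyl group goes to the central carbon of the allene, where C8-C1 forms. The hydroxyl group goes to the methyl-bearing end, where O3-C5 forms, and C5-C1 drops to a single bond. At the saddle point the reacting atoms C8, C1, C5 and O3 form a ring of four atoms. The product is a ketone whose carbon-carbon double bond runs from C1 to the methylene end; C1 now bears the acetyl group, and C5, now a stereocentre, bears the hydroxyl group beside its methyl group and hydrogen.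

Geometries from B3LYP-D3(BJ)/def2-SVP; on them electronic energies in the gas phase, barriers from the separated molecules. The barrier of this step: 60.3 kcal/mol at B3LYP/def2-SVP; 53.9 kcal/mol at B3LYP-D3(BJ)/def2-SVP; the move, -6.4 kcal/mol. The class's own record, 179 steps computed alike: a median move of -6.4 kcal/mol, eight of ten from -8.1 kcal/mol to -5.2 kcal/mol: this step lies inside that span. In eight of ten or more of these steps the class's median, added to the barrier at B3LYP/def2-SVP, gave the barrier at B3LYP-D3(BJ)/def2-SVP to within 1.7 kcal/mol: on a next step of the class computed alike allow for that much. If nothing is added, this step's barrier at B3LYP/def2-SVP is 6.4 kcal/mol off the one at B3LYP-D3(BJ)/def2-SVP; the class's median added gives a sum of 53.9 kcal/mol, 0.0 kcal/mol away: within the allowance. This step belongs to the 179 steps counted.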